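The step as drawn is `CCC[C:6]1=[C:8](C(F)(F)F)[CH2:4][N:2]=[N:1][CH2:9]1>>CCC[C:6]([C:8](C(F)(F)F)=[CH2:4])=[CH2:9].[N:2]#[N:1]`. As drawn, from left to right, this step is a retro-Diels-Alder loss of dinitrogen from a 3,6-dihydropyridazine to a diene. The starting material, `CCC[C:6]1=[C:8](C(F)(F)F)[CH2:4][N:2]=[N:1][CH2:9]1`, is a six-membered ring of four carbons and two nitrogens. N1 and N2 stand side by side in the ring, joined by a double bond. Each nitrogen has one ring carbon as its other neighbour: N2 is bonded to C4, and N1 is bonded to C9. C4 and C9 are methylene carbons, each carrying two hydrogens and no other group. The substituents stand on the neighbouring ring carbons, C6 and C8, which share the ring's carbon-carbon double bond. C6 bears an unbranched propyl group and C8 bears a trifluoromethyl group, so the two halves of the ring differ: C4 is bonded to the carbon with the trifluoromethyl group, and C9 is bonded to the carbon with the propyl group. The two bonds that break are C4-N2 and C9-N1. That frees N1 and N2 from the carbon frame as one unit; the N1-N2 bond rises to a triple bond, and the unit leaves as dinitrogen, `N#N`. On the carbon side, C4-C8 rises to a double bond, C6-C9 rises to a double bond, and C8-C6 drops to a single bond. No bond inside the propyl group or the trifluoromethyl group changes. The ring is gone: C4, C8, C6 and C9 now form the open chain of `[CH2:9]=[C:6](CCC)[C:8](=[CH2:4])C(F)(F)F`, with methylene ends at C4 and C9, the trifluoromethyl group on C8 and the propyl group on C6. The geometries come from B3LYP-D3(BJ)/def2-SVP; the barriers, electronic energies in the gas phase, count from the reactant at its lowest located minimum. From B3LYP/def2-SVP to B3LYP-D3(BJ)/def2-SVP this step's barrier goes from 10.7 kcal/mol to 10.8 kcal/mol: by +0.1 kcal/mol. That move has a median of -0.2 kcal/mol in its class (326 steps computed alike) and runs from -0.8 kcal/mol to +0.4 kcal/mol in eight of ten: this step lies inside that span. A small median move, -0.2 kcal/mol: on a next step of this class computed alike allow for 0.6 kcal/mol around the barrier at B3LYP/def2-SVP with the median added: so near the sum came to the barrier at B3LYP-D3(BJ)/def2-SVP in eight of ten or more of these steps. This step's own sum, 10.5 kcal/mol, misses its barrier at B3LYP-D3(BJ)/def2-SVP by 0.3 kcal/mol: within the allowance.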